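`C/[C:7]([O:8][CH:1]=O)=[C:6](/C)N`

Four reacting atoms, C1, O8, C7 and C6, make up the ring at the saddle point of this step: `C/[C:7]([O:8][CH:1]=O)=[C:6](/C)N>>C[C:7](=[O:8])[C:6](C)(N)[CH:1]=O`. A class here gathers steps in which the same bonds change; in this step a carbon-carbon bond forms, a carbon-oxygen bond breaks, a carbon-oxygen single bond becomes a double bond and a carbon-carbon double bond becomes a single bond; its fellow members are steps that start from one molecule, from a public data set, recomputed here. The sorting looks at the changing bonds and at which of them share an atom, at nothing beyond in the molecule; the members hold up to 10 non-hydrogen atoms.

The starting molecule is a formate ester of an enol, and its carbon-carbon double bond also carries an amino group. C7 and C6 are the two ends of that double bond. C7 bears a methyl group and the ester oxygen O8. C6 bears a methyl group and the amino group, and this places nitrogen and oxygen on neighbouring alkene carbons. O8 is joined on its other side to C1, the formyl carbon, which carries one hydrogen and a double-bonded oxygen of its own. Reactant and product are isomers. C1-O8 is the ester single bond, and it breaks. C6-C1 is the new bond, between the formyl carbon and the other end of the double bond. C7-O8 rises to a double bond, and C7-C6 drops to a single bond. The product has a ketone at C7 and an aldehyde at C1, and C6 now bears four groups: methyl, amino, formyl and the acetyl group built on C7 and O8.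

Both barriers count from the minimum at the reactant end of the path, at B3LYP-D3(BJ)/def2-SVP, with geometries and harmonic frequencies of that level, as an ideal gas at 298.15 K and 1 atm; in this class one molecule passes through the saddle point. Three terms lead from the electronic barrier to the free energy of activation: zero-point energy, thermal enthalpy, and minus the temperature times the entropy, each as a change. The electronic barrier of this step, 43.8 kcal/mol, becomes 44.1 kcal/mol in free energy: the correction amounts to +0.3 kcal/mol. Over 79 counted steps of the class: a median correction of -1.8 kcal/mol, -3.5 kcal/mol to -0.3 kcal/mol for four in five; this step's correction lies over that range. A margin of 1.7 kcal/mol around the electronic barrier less 1.8 kcal/mol took in at least four in five of these steps: keep it for a further step. Here: 43.8 kcal/mol less 1.8 kcal/mol leaves 42.0 kcal/mol, against 44.1 kcal/mol computed: 2.1 kcal/mol apart, outside the margin.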